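On the primary alcohol `COC[CH2:6][OH:4]`, the carbinol carbon C6 bears two hydrogens, one of them named H6, and a methylene group that links it to a methoxy group; the oxygen O4 on C6 bears the hydroxyl hydrogen H4. The partner is the imine `CC/[CH:5]=[N:3]/C`: its carbon C5 bears one hydrogen and an ethyl group, and its nitrogen N3 bears a methyl group. Neither molecule has a ring or a formal charge. In this step, two hydrogens move from the alcohol to the imine. H4 goes from oxygen to nitrogen: O4-H4 breaks and H4-N3 forms. H6 goes from carbon to carbon: H6-C6 breaks and H6-C5 forms. C6-O4 rises to a double bond, which turns the alcohol into the aldehyde `COC[CH:6]=[O:4]`, where C6 now bears a single hydrogen. C5-N3 drops to a single bond, which turns the imine into the secondary amine `CC[CH2:5][NH:3]C`, where N3 now bears the former H4 and C5 now bears the former H6.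

A card (a summary in numbers, counted over reactions of one class) of this reaction's class rests on 54 reactions that we have computed ourselves; each is, as drawn, an uncatalysed transfer of two hydrogens from an alcohol to an imine; all of them pair an alkanol, a primary alcohol, or a secondary alcohol with a methyl group on the carbinol carbon, with an imine of formaldehyde, an N-methyl aldimine of another aldehyde or an imine of acetone; they have 7 to 11 non-hydrogen atoms in all. At ωB97M-V/def2-TZVP//B3LYP-D3(BJ)/def2-SVP in the gas phase, all energies are electronic; a barrier counts from the separated molecules. The card's barriers have a median of 29.4 kcal/mol; eight of ten lie between 28.1 kcal/mol and 31.3 kcal/mol. On its own members, one left out at a time, the card's estimate errs by 1.0 kcal/mol on the mean and stays within two kcal/mol for 85% of them. Left out in its turn, this reaction is given 29.4 kcal/mol. This reaction's barrier from the calculation itself is 30.3 kcal/mol. Among the card's barriers this one lies inside the span that holds eight of ten. The estimate stands 0.9 kcal/mol too low, which is about as large as the 1.0 kcal/mol that the card errs by on the mean. At the saddle point, in eight of ten of the card's reactions H6-C5 measures between 1.51 Å and 1.54 Å; the card's estimate is 1.53 Å, the calculated length 1.53 Å; in eight of ten of the card's reactions H4-N3 measures between 1.10 Å and 1.16 Å; the card's estimate is 1.14 Å, the calculated length 1.14 Å; in eight of ten of the card's reactions H6-C6 measures between 1.26 Å and 1.29 Å; the card's estimate is 1.28 Å, the calculated length 1.26 Å; in eight of ten of the card's reactions O4-H4 measures between 1.32 Å and 1.47 Å; the card's estimate is 1.37 Å, the calculated length 1.39 Å.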